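`N#Cc1cccc(/[CH:2]=[CH:7]/[CH2:5][O:8][C:4]#[N:9])c1`

A: Start with the ring of six reacting atoms at the saddle point: C2, C7, C5, O8, C4 and N9. The reactant is `N#Cc1cccc(/[CH:2]=[CH:7]/[CH2:5][O:8][C:4]#[N:9])c1`, an allyl chain that carries a cyanate group on C5 through O8.
B: And what does the ring do to the drawn bonds?
A: N9-C2 forms, and O8-C5 breaks. C5-C7 rises to a double bond while C7-C2 drops to a single bond. In the cyanate part, C4-O8 rises to a double bond and N9-C4 drops to a double bond. The product is `N#Cc1cccc([C@@H:2]([N:9]=[C:4]=[O:8])[CH:7]=[CH2:5])c1`, with the isocyanate group on C2 beside the aryl ring and a terminal vinyl group.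
B: Where do the geometries come from?
A: The saddle point and the minima on both sides were optimised at B3LYP-D3(BJ)/def2-SVP. Every other level is a single point on those structures.
B: Then state the convention for the energies.
A: It is this: unless something else is named, an energy here is an electronic energy at B3LYP-D3(BJ)/def2-SVP in the gas phase, and a barrier is counted from the reactant at its lowest located minimum.
B: Two questions stand open. What does going to each of the other levels do to the barrier? And how high is the barrier at each of them?
A: The shifts come ahead of the barriers, with the split-valence basis set taken as the starting case. Set against B3LYP-D3(BJ)/def2-SVP, ωB97X-D/def2-SVP//B3LYP-D3(BJ)/def2-SVP raises the barrier, counted from the reactant at its lowest located minimum, by 7.2 kcal/mol, both in electronic energy in the gas phase.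
B: And with the triple-zeta basis set?
A: Set against B3LYP-D3(BJ)/def2-SVP, ωB97X-D/def2-TZVP//B3LYP-D3(BJ)/def2-SVP raises the barrier, counted from the reactant at its lowest located minimum, by 4.9 kcal/mol, both in electronic energy in the gas phase.
B: Now the barriers themselves, in the same order of levels.
A: For this one saddle point, on the geometries optimised at B3LYP-D3(BJ)/def2-SVP, the saddle point's and those of the minima on both sides, the barrier in electronic energy above the reactant at its lowest located minimum in the gas phase comes to 13.6 kcal/mol at B3LYP-D3(BJ)/def2-SVP, 20.7 kcal/mol at ωB97X-D/def2-SVP and 18.4 kcal/mol at ωB97X-D/def2-TZVP.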